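The forecaster reasoned from the methoxy group of the alkene in this reaction: `[n:4]1[n:3][c:8]([n:1][n:6][c:10]1-c1ccc(cc1)C(=O)Nc1nc(O)c2N=C(C(N)=O)CNc2n1)C.O(C)[CH:5]=[CH2:7]>>c1cc(C(Nc2nc(c3c(n2)NCC(=N3)C(=O)N)O)=O)ccc1[C@:10]12[CH2:7][C@@H:5]([C@@:8]([N:1]=[N:6]1)(C)[N:3]=[N:4]2)OC`. The forecaster was given the structures, the changing bonds, the method and the questions, but no number. Read left to right, the step is a cycloaddition of an alkene to a tetrazine, as far as the bicycle that still holds nitrogen. The ring of the substrate carries the methyl group on C8 and the aryl ring on C10. In the methyl vinyl ether the methoxy group stands on C5, and C7 is the terminal methylene carbon. In the product C10-C7 and C8-C5 are new bonds, C7-C5 falls to a single bond, and N3-N4 and N6-N1 rise to double bonds.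

The forecaster expected the methoxy group to push electron density onto C7 and to make C7 the more nucleophilic end of the alkene. C5 should develop partial cationic character, stabilised by lone-pair donation from oxygen. The forecaster judged that the para amide carbonyl on the aryl ring should withdraw electrons mildly and keep C10 a good electrophilic site. It reasoned that the weakly donating methyl group should leave C8 slightly less electrophilic. The forecaster concluded that these two biases should work together. The forecaster expected C10-C7 to be the shorter distance at the saddle point and C8-C5 to be clearly longer. The forecaster reasoned that the barrier should pay for what the tetrazine ring loses. It reasoned that a favourable orbital match between the enol ether and the low-lying acceptor orbital of the ring should offset part of that cost. The forecaster thought that an enol ether should be only moderately reactive toward a tetrazine and that the methyl group should slightly raise the cost. The forecaster assumed that counting from the bound partners should add the attraction lost between them.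

OrbMol v2 (a neural network potential) provided both geometries and energies. The potential was fitted to ωB97M-V/def2-TZVPD. A small network taught on like steps at the potential's target DFT level corrected geometries and energies alike. The scale is gas-phase electronic energy, from the partners' complex. The calculation returns a 22.2 kcal/mol barrier. The blind guess of 16.0 kcal/mol for the barrier came out 6.2 kcal/mol too low. The energy balance of the step is an energy of reaction of -10.3 kcal/mol from start to end of the path. The bicycle in the product has a C10-C7 distance of 1.55 Å at the path's product end and a C8-C5 distance of 1.56 Å at the path's end. One conformer and arrangement of the partners was followed, and a lower one may exist.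

Wiberg bond orders and charges come from GFN2-xTB. At the transition state the two carbon pairs show a C10-C7 bond order of 0.41 in the transition structure and a C8-C5 bond order of 0.25. Within the alkene unit the same structure has a C7-C5 bond order of 1.43. The ring bonds at C10 show an N4-C10 bond order of 1.18 and a C10-N6 bond order of 1.19. Those at C8 show a C8-N3 bond order of 1.24 and a C8-N1 bond order of 1.24. The nitrogen pairs show an N3-N4 bond order of 1.56 and an N6-N1 bond order of 1.54.

Now the distances. For the pair at the aryl-bearing carbon, the transition state has a C10-C7 separation of 2.00 Å at the transition state. The guess of 2.05 Å for C10-C7 lay 0.05 Å too long. The pair at the methyl-bearing carbon shows C8-C5 of length 2.21 Å at the saddle point. The guess of 2.50 Å for C8-C5 proved 0.29 Å too long.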